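`[CH:3]#[N+:9][CH2-:4].O=C1OC[CH:6]=[CH:8]1`

What does the group on C3 do to the barrier when a nitrile ylide adds across the double bond of this lactone?

Let us begin with the drawings, because much can be read there before any energy comes in. The simplest ylide is `[CH:3]#[N+:9][CH2-:4]`. Its C3 carries a hydrogen and is triply bonded to the positively charged N9, and N9 is joined to C4, a methylene end with a formal negative charge. The partner is the same in every member, `O=C1OC[CH:6]=[CH:8]1`. In that ring C8 sits next to the carbonyl carbon, while C6 sits next to the ring methylene that bears the ring oxygen.

Now put the two together and look at the whole change: `[CH:3]#[N+:9][CH2-:4].O=C1OC[CH:6]=[CH:8]1>>O=C1OC[C@H:6]2[CH2:4][N:9]=[CH:3][C@@H:8]12`. Two bonds form, C3-C8 and C4-C6. C8-C6, a double bond in the lactone, drops to a single bond, and C3-N9, a triple bond in the ylide, drops to a double bond. A new ring closes through C3, N9, C4, C6 and C8, and it shares C8-C6 with the lactone. The product, `O=C1OC[C@H]2CN=C[C@@H]12`, holds an imine fused to the lactone.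

What differs from member to member? Only the group on C3. In the ethyl member the ylide is `[CH2-:4][N+:9]#[C:3]CC`, and in the methyl member it is `[CH2-:4][N+:9]#[C:3]C`. These two have a saturated carbon joined to C3. The 4-fluorophenyl member has `[CH2-:4][N+:9]#[C:3]c1ccc(F)cc1`, and the phenyl member has `[CH2-:4][N+:9]#[C:3]c1ccccc1`. These two have a ring carbon joined to C3, and in the first of them the fluorine stands on the ring carbon opposite that point. The hydrogen member stands apart, with no carbon group on C3 at all. Notice where the change sits: directly on one of the reacting atoms, one bond from the new C3-C8 bond. C4 stays a plain methylene end in all five drawings. The varied group stays on C3 in each product, as in `O=C1OC[C@H]2CN=C(c3ccccc3)[C@@H]12`.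

Before any number, consider what a forecaster would make of these drawings. The forecaster reasoned that the group on C3 would tune the filled orbital of the dipole and its stabilization before reaction. The forecaster reasoned that the hydrogen member should have the lowest barrier because its ylide would be the least stabilized and the least hindered at C3-C8. The forecaster argued that methyl and ethyl would add size at that new bond. It judged that ethyl should sit above methyl because ethyl would be the larger group. The forecaster expected the two aryl members to have the highest barriers because phenyl would conjugate with the ylide and would lose part of that conjugation as C3 pyramidalized, a mistaken picture of C3, which instead bends to become a trigonal planar imine carbon. It reasoned that the fluorine would withdraw inductively and weaken the donation of the dipole, so the 4-fluorophenyl member should stand above the phenyl member.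

Now to the calculation, where the level is ωB97M-V/def2-TZVP//B3LYP-D3(BJ)/def2-SVP in the gas phase, the energies are given in electronic energy and a barrier is counted from the separated molecules, unless something else is named. The blind forecast that the barriers would rise in the order the hydrogen member, the methyl member, the ethyl member, the phenyl member and the 4-fluorophenyl member does not hold: in rising order of the barrier in electronic energy above the separated molecules at ωB97M-V/def2-TZVP//B3LYP-D3(BJ)/def2-SVP in the gas phase: the ethyl member, 0.5 kcal/mol, and the phenyl member, 0.5 kcal/mol, and the 4-fluorophenyl member, 0.6 kcal/mol, and the methyl member, 0.7 kcal/mol, about the same; the hydrogen member, 4.9 kcal/mol. The spread across the five barriers comes out as a range of 4.4 kcal/mol between the lowest and the highest value of the barrier in electronic energy above the separated molecules at ωB97M-V/def2-TZVP//B3LYP-D3(BJ)/def2-SVP in the gas phase in the series. A second set of barriers covers a range of 6.3 kcal/mol between the lowest and the highest value of the barrier in electronic energy above the separated molecules at B3LYP-D3(BJ)/def2-SVP in the gas phase in the series. That set has a barrier of 2.0 kcal/mol in electronic energy above the separated molecules at B3LYP-D3(BJ)/def2-SVP in the gas phase for the hydrogen member. For a member with an aryl ring it has a barrier of -4.3 kcal/mol in electronic energy above the separated molecules at B3LYP-D3(BJ)/def2-SVP in the gas phase for the phenyl member.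

Keep the barriers in view, and let us take the other quantities one at a time. What does the whole reaction release in each member? Closing the ring in the simplest case comes with a reaction energy for the hydrogen member of -73.3 kcal/mol in electronic energy between the separate, relaxed molecules of the two sides at ωB97M-V/def2-TZVP//B3LYP-D3(BJ)/def2-SVP in the gas phase. With ethyl on C3 the calculation finds a reaction energy for the ethyl member of -76.3 kcal/mol in electronic energy between the separate, relaxed molecules of the two sides at ωB97M-V/def2-TZVP//B3LYP-D3(BJ)/def2-SVP in the gas phase. Putting the fluorinated ring on C3 brings a reaction energy for the 4-fluorophenyl member of -75.2 kcal/mol in electronic energy between the separate, relaxed molecules of the two sides at ωB97M-V/def2-TZVP//B3LYP-D3(BJ)/def2-SVP in the gas phase. Plain phenyl on C3 brings a reaction energy for the phenyl member of -75.3 kcal/mol in electronic energy between the separate, relaxed molecules of the two sides at ωB97M-V/def2-TZVP//B3LYP-D3(BJ)/def2-SVP in the gas phase. The methyl group on C3 comes with a reaction energy for the methyl member of -76.3 kcal/mol in electronic energy between the separate, relaxed molecules of the two sides at ωB97M-V/def2-TZVP//B3LYP-D3(BJ)/def2-SVP in the gas phase.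

Next, a distance. How long is C4-C6 at the transition state? In rising order of the length of C4-C6 at the transition state: the hydrogen member, 2.44 Å, and the 4-fluorophenyl member, 2.45 Å, and the phenyl member, 2.45 Å, about the same; the methyl member, 2.52 Å, and the ethyl member, 2.53 Å, about the same.

Then we can ask how far the new bonds have come, and here bond orders are Wiberg bond orders in the IAO basis, at B3LYP-D3(BJ)/def2-SVP. Start from the broad statement: the transition state is early in all five members. Take the simplest ylide for the detail. There C3-C8 has made 22% of its change in bond order at the transition state of the hydrogen member. Beside it, C4-C6 has made 26% of its change in bond order. Put side by side, at the transition state of the hydrogen member, C4-C6 and C3-C8 are about equally far along. The overall figure for this case is plain too: on average the two forming bonds stand at 24% of their change in bond order at the transition state of the hydrogen member.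

Turning to the ethyl group, on average the two forming bonds stand at 21% of their change in bond order at the transition state of the ethyl member. With the fluorine on the ring, on average the two forming bonds stand at 22% of their change in bond order at the transition state of the 4-fluorophenyl member. For plain phenyl, on average the two forming bonds stand at 21% of their change in bond order at the transition state of the phenyl member. And for the methyl group on C3, on average the two forming bonds stand at 21% of their change in bond order at the transition state of the methyl member.

One quantity remains: how evenly do the two new bonds change? The simplest ylide shows a synchronicity of 0.91 at the transition state of the hydrogen member. The ethyl case shows a synchronicity of 0.85 at the transition state of the ethyl member. The two aryl cases come next, the fluorinated ring with a synchronicity of 0.86 at the transition state of the 4-fluorophenyl member and plain phenyl with a synchronicity of 0.86 at the transition state of the phenyl member. The methyl group on C3 gives a synchronicity of 0.83 at the transition state of the methyl member.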